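`CS[C:5](=[S:8])[O:4][C@@H:1](C(N)=O)[CH3:7]`

The bond to make is H7-S8 and the bonds to break are H7-C7 and C1-O4, all in this reaction: `CS[C:5](=[S:8])[O:4][C@@H:1](C(N)=O)[CH3:7]>>CS[C:5]([SH:8])=[O:4].NC(=O)[CH:1]=[CH2:7]`. The step drawn here, read from left to right, is a Chugaev elimination.

What do you have on the left? One molecule, a xanthate ester. Its central carbon, C5, bears three things: a methylthio group, a double bond to S8 and a single bond to O4. Follow O4 outward and you reach C1, a stereocentre with one hydrogen of its own. C1 also carries the primary amide group and C7, a methyl carbon. One of the three hydrogens on C7 is named H7. Where does H7 go? To S8, the sulfur at the far end of the chain that runs from C7 through C1, O4 and C5. At the saddle point the reacting atoms form a ring of six atoms: H7, S8, C5, O4, C1 and C7. The methylthio group and the amide group stand outside that ring, and none of their bonds changes.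

What is new on the right? Two molecules, each with a new double bond. C7-C1 rises to a double bond, which gives acrylamide, `[CH2:7]=[CH:1]C(N)=O`, where C1 now bears the amide group and one hydrogen and C7 bears two hydrogens. O4-C5 rises to a double bond and C5-S8 drops to a single bond, which gives `CS[C:5](=[O:4])[SH:8]`, where C5 bears O4, S8 and the methylthio group, and S8 bears the former H7.

Barriers from the reactant at its lowest located minimum, in electronic energy, in the gas phase, on geometries optimised at B3LYP-D3(BJ)/def2-SVP. This step's barrier reads 37.7 kcal/mol at B3LYP-D3(BJ)/def2-SVP and 36.3 kcal/mol at B3LYP-D3(BJ)/def2-TZVP, a move by -1.4 kcal/mol. The class's own record, 105 steps computed alike: a median move of -1.6 kcal/mol, eight of ten from -2.3 kcal/mol to -1.0 kcal/mol: this step lies inside that span. What to allow for on a next step of this class computed alike: 0.7 kcal/mol around the barrier at B3LYP-D3(BJ)/def2-SVP with the class's median added, as in eight of ten or more of these steps. On this step itself 37.7 kcal/mol with the median added gives 36.1 kcal/mol, 0.2 kcal/mol from the 36.3 kcal/mol at B3LYP-D3(BJ)/def2-TZVP: within that allowance; without the median added the miss is 1.4 kcal/mol; this step is itself among the 105 steps counted. On the same geometries the more reliable ωB97M-V/def2-TZVP gives this step a barrier of 44.4 kcal/mol.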